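`c1coc(-c2cc[c:1]([N+:9]#[C-:4])cc2)c1`

In the reactant, C1 is a carbon of a benzene ring, and the substituent on it is an isocyano group: N9 is the atom bonded to the ring, and C4 stands at the outer end of the group, bonded to N9 alone. The reaction, with its reacting atoms labelled, is `c1coc(-c2cc[c:1]([N+:9]#[C-:4])cc2)c1>>c1coc(-c2cc[c:1]([C:4]#[N:9])cc2)c1`. The step drawn here, read from left to right, is a rearrangement of an isocyanide to a nitrile.

The two ring carbons next to C1 each bear one hydrogen and no further group. The ring carbon opposite C1 carries a furan ring, a five-membered ring with one oxygen, attached through the furan carbon next to that oxygen. C1 itself bears no hydrogen. As drawn, the reactant has formal charges on the isocyano group alone: a positive one on N9 and a negative one on C4, and the molecule as a whole is neutral. N9 and C4 are linked by a triple bond, and that triple bond is drawn on both sides of the reaction.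

Reactant and product are made of the same atoms, and two bonds change between them. C1-N9 breaks, and C1-C4 forms. What is new in the product is the cyano group on C1: the ring now bears C4, C4 stands between C1 and N9, and N9 is the outer atom of the group, with no formal charge left on either of the two. The benzene ring, the furan ring and the bond that links them are drawn alike on both sides, and no hydrogen changes its place.

The geometries come from B3LYP-D3(BJ)/def2-SVP; the barriers, electronic energies in the gas phase, count from the reactant at its lowest located minimum. -2.7 kcal/mol: by so much this step's barrier moves from B3LYP-D3(BJ)/def2-SVP, 41.7 kcal/mol, to B3LYP-D3(BJ)/def2-TZVP, 39.0 kcal/mol. The 192 steps of its class computed alike show -2.8 kcal/mol in the median for that change, eight of ten between -3.4 kcal/mol and -2.5 kcal/mol: this step lies inside that span. The barrier at B3LYP-D3(BJ)/def2-SVP with the class's median added came within 0.6 kcal/mol of the barrier at B3LYP-D3(BJ)/def2-TZVP in eight of ten or more of these steps: allow for as much on a next step of the class. For this step too the sum came within the allowance: 38.9 kcal/mol, 0.1 kcal/mol from its barrier at B3LYP-D3(BJ)/def2-TZVP.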